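I start with the bonds of `O=[S:4]1(=O)[CH2:9][CH:2]=[CH:3][C:1](C2CCC2)=[CH:8][CH2:7]1>>O=[S:4]=O.C1CC(/[C:1](=[CH:3]/[CH:2]=[CH2:9])[CH:8]=[CH2:7])C1`. C9-S4 and C7-S4 have to break, and S4 leaves with its two oxygens. I see no new bond between atoms that were apart. The ring as drawn has seven atoms: S4, C9, C2, C3, C1, C8 and C7. The six carbons of that ring stay joined as a chain. C9-C2 rises to a double bond. C3-C1 rises to a double bond. C8-C7 rises to a double bond. C2-C3 drops to a single bond, and C1-C8 drops to a single bond. The four-membered carbon ring on C1 stays as drawn.

As drawn, from left to right, this step is a cheletropic loss of sulfur dioxide from a 2,7-dihydrothiepine 1,1-dioxide to a hexa-1,3,5-triene whose middle double bond is cis along the chain.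

Now I fix my ground. The saddle point and the minima on both sides were optimised at B3LYP-D3(BJ)/def2-SVP, and I treat every other level as a single point on those geometries. How high is the barrier? What is the reaction energy? How far do these numbers differ from level to level?

I take the geometry's own level as my starting point. Energies are given in electronic energy at B3LYP-D3(BJ)/def2-SVP in the gas phase, unless something else is named, and a barrier is counted from the reactant at its lowest located minimum. For the loss of the sulfur dioxide, the calculation gives a barrier in electronic energy above the reactant at its lowest located minimum at B3LYP-D3(BJ)/def2-SVP in the gas phase that comes to 21.4 kcal/mol. Between the two sides I find a 13.1 kcal/mol reaction energy in electronic energy between the separate, relaxed molecules of the two sides at B3LYP-D3(BJ)/def2-SVP in the gas phase.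

I keep the functional and change the basis set. The saddle point now stands at a barrier in electronic energy above the reactant at its lowest located minimum at B3LYP-D3(BJ)/6-31G(d)//B3LYP-D3(BJ)/def2-SVP in the gas phase that comes to 23.5 kcal/mol. For the two sides I get a 16.6 kcal/mol reaction energy in electronic energy between the separate, relaxed molecules of the two sides at B3LYP-D3(BJ)/6-31G(d)//B3LYP-D3(BJ)/def2-SVP in the gas phase. Going from B3LYP-D3(BJ)/def2-SVP to B3LYP-D3(BJ)/6-31G(d)//B3LYP-D3(BJ)/def2-SVP, in electronic energy in the gas phase, raises the barrier, counted from the reactant at its lowest located minimum, by 2.1 kcal/mol.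

I take the next basis set with that same functional. Here I have a barrier in electronic energy above the reactant at its lowest located minimum at B3LYP-D3(BJ)/def2-TZVP//B3LYP-D3(BJ)/def2-SVP in the gas phase that comes to 26.3 kcal/mol. The two sides come out with a 16.9 kcal/mol reaction energy in electronic energy between the separate, relaxed molecules of the two sides at B3LYP-D3(BJ)/def2-TZVP//B3LYP-D3(BJ)/def2-SVP in the gas phase. Going from B3LYP-D3(BJ)/def2-SVP to B3LYP-D3(BJ)/def2-TZVP//B3LYP-D3(BJ)/def2-SVP, in electronic energy in the gas phase, raises the barrier, counted from the reactant at its lowest located minimum, by 4.9 kcal/mol.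

Now I hold the basis set of the geometry and change the functional. The calculation yields a barrier in electronic energy above the reactant at its lowest located minimum at PBE0-D3(BJ)/def2-SVP//B3LYP-D3(BJ)/def2-SVP in the gas phase that comes to 30.1 kcal/mol. The two sides stand apart by a 24.3 kcal/mol reaction energy in electronic energy between the separate, relaxed molecules of the two sides at PBE0-D3(BJ)/def2-SVP//B3LYP-D3(BJ)/def2-SVP in the gas phase. Going from B3LYP-D3(BJ)/def2-SVP to PBE0-D3(BJ)/def2-SVP//B3LYP-D3(BJ)/def2-SVP, in electronic energy in the gas phase, raises the barrier, counted from the reactant at its lowest located minimum, by 8.7 kcal/mol.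

One level remains, and it differs from the geometry's own in both functional and basis set. On the same structures I read a barrier in electronic energy above the reactant at its lowest located minimum at ωB97X-D/6-311+G(d,p)//B3LYP-D3(BJ)/def2-SVP in the gas phase that comes to 32.6 kcal/mol. For the two sides I have a 17.2 kcal/mol reaction energy in electronic energy between the separate, relaxed molecules of the two sides at ωB97X-D/6-311+G(d,p)//B3LYP-D3(BJ)/def2-SVP in the gas phase. Going from B3LYP-D3(BJ)/def2-SVP to ωB97X-D/6-311+G(d,p)//B3LYP-D3(BJ)/def2-SVP, in electronic energy in the gas phase, raises the barrier, counted from the reactant at its lowest located minimum, by 11.2 kcal/mol.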